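`C[CH:5]=[N+:9]=[N-:3].C/[CH:7]=[CH:2]/C1CCC1`

Start with the bonds you have to make: C5-C7 and N3-C2, both new, both labelled in `C[CH:5]=[N+:9]=[N-:3].C/[CH:7]=[CH:2]/C1CCC1>>C[C@@H:5]1[N:9]=[N:3][C@H:2](C2CCC2)[C@H:7]1C`. No bond breaks outright in the drawing. C7-C2 drops to a single bond, and C5-N9 drops to a single bond too. As drawn, from left to right, this step is a 1,3-dipolar cycloaddition of a diazo compound to an alkene.

Now read the two partners one at a time. In the diazo compound, `C[CH:5]=[N+:9]=[N-:3]`, C5 carries a methyl group and is joined to N9, and N9 is joined to N3; N9 bears the formal plus charge and N3 the formal minus charge. In the alkene, `C/[CH:7]=[CH:2]/C1CCC1`, C7 carries a methyl group, C2 carries a four-membered carbon ring, and the double bond between them is drawn trans. Each new bond joins one end of the diazo unit to one carbon of the alkene.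

The drawn product, `C[C@H:7]1[C@H:5](C)[N:9]=[N:3][C@@H:2]1C1CCC1`, holds a five-membered ring with two nitrogens side by side. Notice where the groups end up: C5 keeps its methyl group, C7 keeps its methyl group, and C2 keeps the four-membered ring. Each of those three carbons also keeps one hydrogen, and N9 and N3 carry no group at all. You will also see a double bond drawn between N9 and N3 on both sides of the arrow.

Two conventions for what comes next. The setting, unless another is named: electronic energy, B3LYP-D3(BJ)/def2-SVP, the gas phase, with a barrier measured from the complex of the two partners. By bond order is meant the Wiberg bond order in the IAO basis, by charge the IAO charge.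

Where does the transition state lie? The transition state comes at 36% of the stretch of the path in which the bonds change. Look at C5-C7 and N3-C2 at that point, and read each distance beside its bond order. 36% into the stretch of the path in which the bonds change, the electronic energy at B3LYP-D3(BJ)/def2-SVP in the gas phase stands at 17.4 kcal/mol above the complex of the two partners; C5-C7 is 2.23 Å long (bond order 0.34), N3-C2 is 2.33 Å long (0.28).

How far have the forming bonds come there? At the transition state the two forming bonds stand, on average, at 32% of their change in bond order; under 40% counts as early and over 60% as late, so it is early; the per cent of the stretch measures something else, the place on the way.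

And how high is the climb? In the calculation that is a barrier that comes to 17.4 kcal/mol in electronic energy above the complex of the two partners at B3LYP-D3(BJ)/def2-SVP in the gas phase. Beside it stands a barrier that comes to 19.6 kcal/mol in electronic energy above the complex of the two partners at ωB97M-V/def2-TZVP//B3LYP-D3(BJ)/def2-SVP in the gas phase.

Now stay with C5-C7 and N3-C2 and walk on along the path, reading the same two distances and bond orders. 100% into the stretch of the path in which the bonds change, the electronic energy at B3LYP-D3(BJ)/def2-SVP in the gas phase stands at 22.6 kcal/mol below the complex of the two partners; C5-C7 is 1.58 Å long (bond order 0.96), N3-C2 is 1.64 Å long (0.89). The path goes on beyond the point at 100% of that stretch: the energy there is still 7.0 kcal/mol above the minimum at the product end of the path. The calculation gives a reaction energy of -29.6 kcal/mol in electronic energy between the minima at the two ends of the path at B3LYP-D3(BJ)/def2-SVP in the gas phase. With the geometries unchanged, a better level, ωB97M-V/def2-TZVP, gives this step a reaction energy of -37.5 kcal/mol.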